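How high is the barrier in `O=[c:5]1[o:3][n:9][c:2](-[c:7]2ccc(-c3ccccc3)nc2)[o:8]1>>O=[C:5]=[O:3].c1ccc(-c2cc[c:7]([N:9]=[C:2]=[O:8])cn2)cc1`, and what does the transition state look like?

To a forecaster with only the structures in view, the weak N9-O3 bond should be the natural initiator of the whole change. As that bond lengthened, N9 would become electron deficient. The forecaster reasoned that C5 leaving as carbon dioxide should relieve this deficiency and that the aryl group migrating onto N9 should do the same.

Let us read the drawing with the same care, and keep it beside you as we go. As drawn, from left to right, this step is a loss of carbon dioxide from a dioxazolone to an isocyanate (the Lossen type). The five-membered ring holds C5, O3, N9, C2 and O8. C5 carries the exocyclic oxygen. C2 carries the pyridine ring through C7, and that pyridine ring bears a phenyl group. On the right of the arrow, C5 and O3 have left as carbon dioxide. N9, C2 and O8 stand in a chain, with C7 now on N9. So one bond forms, C7-N9, and three break: C7-C2, N9-O3 and C5-O8. Notice that the atoms of the ring end up in two separate molecules.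

Now the forecaster's thoughts on the height of the climb. It reasoned that the electron density of the migrating ring would help the shift, but that the pyridine nitrogen would withdraw somewhat. The forecaster concluded that the barrier should carry neither a strong bonus nor a strong penalty from this substituent. For the transition state, the forecaster expected C5-O8 to be clearly elongated yet still partly bonded. It thought that C7-C2 would be only beginning to loosen. The forecaster concluded that such a transition state should be central.

Now let us go to the calculation and take each question in turn. We begin with the character of the path. The path has a single stage, and its saddle point carries a single imaginary frequency of 427i cm-1. The motion in that mode deserves a look. Of the stretching of the four forming and breaking bonds in the imaginary mode, N9-O3 makes up 43%, and of the stretching of the four forming and breaking bonds in the imaginary mode, C7-C2 makes up 1%.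

You asked how high the climb is, and that comes next. Unless something else is named, an energy here is a free energy (low modes after Grimme, 1 M) at ωB97M-V/def2-TZVP on geometries from B3LYP-D3(BJ)/def2-SVP in the gas phase, and a barrier is counted from the reactant at its lowest located minimum. For this ring the calculation gives a 40.9 kcal/mol barrier in free energy (low modes after Grimme, 1 M) above the reactant at its lowest located minimum at ωB97M-V/def2-TZVP//B3LYP-D3(BJ)/def2-SVP in the gas phase. The blind forecast of 32.0 kcal/mol for the barrier in free energy (low modes after Grimme, 1 M) above the reactant at its lowest located minimum at ωB97M-V/def2-TZVP//B3LYP-D3(BJ)/def2-SVP in the gas phase came out 8.9 kcal/mol too low. The step as a whole comes with a -50.7 kcal/mol reaction energy in free energy (low modes after Grimme, 1 M) between the separate, relaxed molecules of the two sides at ωB97M-V/def2-TZVP//B3LYP-D3(BJ)/def2-SVP in the gas phase.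

Next come the lengths, bond by bond. Take the bond that joins the pyridine ring to the old ring. The computed path opens with C7-C2 at 1.45 Å at the reactant end of the path and reaches C7-C2 at 1.52 Å at the transition state. The forecast of 1.60 Å for C7-C2 came out 0.08 Å too long, which counts as a hit. Now look at the ring bond between the carbonyl carbon and the oxygen on C2. Here the path opens with C5-O8 at 1.38 Å at the reactant end of the path and comes to C5-O8 at 2.10 Å at the transition state. The forecast of 1.75 Å for C5-O8 came out 0.35 Å too short. Two bonds remain. The oxygen-nitrogen bond of the ring has N9-O3 at 1.40 Å at the reactant end of the path and N9-O3 at 1.93 Å at the transition state. For the bond that forms, the optimised structure has C7-N9 at 2.14 Å, and the path ends with C7-N9 at 1.39 Å at the product end of the path.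

Lengths are one view of the saddle point, and electrons give another. One further convention comes in here. The charges are IAO charges and the bond orders are of Wiberg's kind, in the IAO basis, at B3LYP-D3(BJ)/def2-SVP. At the saddle point the calculation has a C7-C2 bond order of 0.86 at the transition state, an N9-O3 bond order of 0.35 and a C5-O8 bond order of 0.21. Beside these stands a C7-N9 bond order of 0.17. Two other bonds of the ring atoms carry a C2-O8 bond order of 1.49 and an O3-C5 bond order of 1.66. The two ring oxygens deserve a glance as well. The calculation pairs a charge of -0.30 e on O8 at the reactant end of the path with a charge of -0.46 e on O8 at the transition state. The other oxygen has a charge of -0.21 e on O3 at the reactant end of the path and a charge of -0.31 e on O3 at the transition state.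

That leaves your second question: how far has each bond come at the transition state? For the two bonds at C7, C7-N9 has made 15% of its change in bond order, and C7-C2 has made 20% of its change in bond order. On the ring side, N9-O3 has made 65% of its change in bond order, and C5-O8 has made 78% of its change in bond order. The four forming and breaking bonds have made 45% of their change in bond order on average. The blind forecast that the transition state would be central holds: this is a central transition state.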